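Student: How close can somebody get to the barrier and the transition state of this cycloaddition from the drawings alone?

Let us begin with what the forecaster had in hand. It saw the two drawn reactants, the drawn product, the list of bonds that change, and the level and medium for which an answer was wanted. It saw no energy, no length and no bond order from any calculation. For the names, partner A is `C/[CH:1]=[CH:7]/[CH:6]=[CH:8]/OC`, which bears C1, C6, C7 and C8, and partner B is `N#C/[CH:9]=[CH:3]/Cl`, which bears C3 and C9. From the drawings anyone can read the skeleton of the step. C1-C3 forms and C8-C9 forms, so a cyclohexene ring closes. C8 bears the methoxy group, C1 the methyl group, C9 the cyano group and C3 the chlorine. The whole step, with labels, is `CO/[CH:8]=[CH:6]/[CH:7]=[CH:1]/C.N#C/[CH:9]=[CH:3]/Cl>>CO[C@H:8]1[CH:6]=[CH:7][C@@H:1](C)[C@H:3](Cl)[C@H:9]1C#N`.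

Now the reasoning. The forecaster reasoned that the methoxy group on C8 would push electron density through the diene and make C1 its most nucleophilic carbon. It reasoned that the cyano group on C9 would make C3 the most electrophilic carbon of the other molecule. The forecaster concluded that the C1 to C3 contact should therefore be the more advanced of the two new bonds at the saddle point, and that the C8 to C9 contact should still be long there. For the barrier, the forecaster thought that the chlorine and the methyl group beside the closing bond would make the approach harder, and, mistakenly, that the pull of chlorine would blunt the acceptor character of the alkene (the pull strengthens that character, and any blunting would come from chlorine's lone-pair donation). A moderate barrier was what it expected. The forecaster argued that one advanced bond and one hardly started bond would average out to something intermediate, so that the transition state should be central.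

Then comes the optimised structure. The reacting atoms form a ring of six atoms at an endo saddle point, which has a single imaginary frequency of 466i cm-1. Take the bond between the methyl-bearing and the chlorine-bearing carbon: the geometry has C1-C3 at 2.10 Å at the transition state. On this distance, the forecast of 2.15 Å for C1-C3 is 0.05 Å longer than the calculated value and counts as a hit. The other new bond joins the methoxy-bearing and the cyano-bearing carbon, and here the structure shows C8-C9 at 2.37 Å. The forecast of 2.45 Å for C8-C9 is 0.08 Å longer than the calculated value and counts as a hit.

Lengths tell one part of how far the bonds have come, and bond orders tell another. A word on definitions: charges are IAO charges and bond orders are Wiberg bond orders in the IAO basis, at B3LYP-D3(BJ)/def2-SVP. By that count C1-C3 has covered 46% of the way to its product bond order at the transition state, and C8-C9 has covered 28% of the way to its product bond order. Across the pair, on average the two forming bonds stand at 37% of their change in bond order. As to where the saddle point lies on the way from reactants to product, the blind forecast that the transition state would be central does not hold: the saddle point is early.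

Electrons also move between the two molecules: partner A has given up 0.23 e of charge at the transition state. The frontier orbitals give the direction, because the gap from the HOMO of partner A to the LUMO of partner B at B3LYP-D3(BJ)/def2-SVP, 3.6 eV, is smaller than the gap from the HOMO of partner B to the LUMO of partner A at B3LYP-D3(BJ)/def2-SVP, 7.5 eV.

What remains is the height of the climb, and for that a convention is needed: the level is ωB97M-V/def2-TZVP//B3LYP-D3(BJ)/def2-SVP in the gas phase and the energies are given in electronic energy, unless something else is named; a barrier is counted from the separated molecules. Splitting the energy at the level of the geometry, the calculation finds 21.0 kcal/mol of electronic energy to distort partner A into its transition-state shape at B3LYP-D3(BJ)/def2-SVP in the gas phase. The other molecule needs 15.1 kcal/mol of electronic energy to distort partner B into its transition-state shape at B3LYP-D3(BJ)/def2-SVP in the gas phase. Against these costs stands an electronic interaction energy of -25.2 kcal/mol between the two distorted partners at the transition state at B3LYP-D3(BJ)/def2-SVP in the gas phase. The product side lies at a reaction energy of -42.4 kcal/mol in electronic energy between the separate, relaxed molecules of the two sides at ωB97M-V/def2-TZVP//B3LYP-D3(BJ)/def2-SVP in the gas phase. At the level of the geometry itself the step has a barrier in electronic energy above the separated molecules at B3LYP-D3(BJ)/def2-SVP in the gas phase that comes to 10.8 kcal/mol. With the refined single-point energies the result is a barrier in electronic energy above the separated molecules at ωB97M-V/def2-TZVP//B3LYP-D3(BJ)/def2-SVP in the gas phase that comes to 17.7 kcal/mol. For this last quantity, the blind forecast of 17.0 kcal/mol for the barrier in electronic energy above the separated molecules at ωB97M-V/def2-TZVP//B3LYP-D3(BJ)/def2-SVP in the gas phase lies 0.7 kcal/mol under the calculated value and counts as a hit.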